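The reacting atoms of `N#C[C@@H:7]1[C:2](=O)[CH:6]=[C:5]1Oc1ccccc1` all belong to one four-membered ring, and each of the four carries something different. C2 bears the carbonyl oxygen, held by a double bond outside the ring. C7, its neighbour in the ring, is a saturated carbon with one hydrogen and a cyano group, and it is the one stereocentre of the molecule. C5 bears a phenoxy group, attached through its oxygen, and the ring's double bond joins C5 to C6, which holds a single hydrogen. The cyano group stands on one side of C2 and the ring's double bond on the other. The reaction as drawn is `N#C[C@@H:7]1[C:2](=O)[CH:6]=[C:5]1Oc1ccccc1>>N#C/[CH:7]=[C:5](/Oc1ccccc1)[CH:6]=[C:2]=O`. The step drawn here, read from left to right, is an electrocyclic ring opening of a cyclobutenone to a vinylketene.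

Four bonds of the carbon skeleton change in the same step. C2-C7 breaks, and no pair of atoms that was apart in the ring acquires a new bond. The other three changes are changes of order: C5-C7 rises to a double bond, C2-C6 rises to a double bond, and C6-C5 drops to a single bond. What is new in the open chain is the ketene unit, in which C2 bears double bonds to oxygen and to C6, and the double bond between C5 and C7, which ends the stereocentre at C7. As drawn, the cyano group on C7 and the phenoxy group on C5 lie trans across that double bond.

Counted from the minimum at the reactant end of the path: electronic energies, gas phase, geometries from B3LYP-D3(BJ)/def2-SVP throughout. Between M06-2X/def2-TZVP and ωB97M-V/def2-TZVP this step's barrier moves by +0.5 kcal/mol: from 20.5 kcal/mol to 21.0 kcal/mol. For that change the class's median is +1.0 kcal/mol over 95 steps computed alike; eight of ten lie between +0.6 kcal/mol and +1.5 kcal/mol; this step lies under the lower end of that span. A next step of this class computed alike: its barrier at M06-2X/def2-TZVP plus the class's median, give or take 0.5 kcal/mol, is what to expect at ωB97M-V/def2-TZVP: it held in eight of ten or more of these steps. For this step too the sum came within the allowance: 21.5 kcal/mol, 0.5 kcal/mol from its barrier at ωB97M-V/def2-TZVP; the allowance is the longer of the span's two sides, so a step beyond the span's nearer end can still lie within the allowance; with nothing added the two barriers lie 0.5 kcal/mol apart; this step is itself among the 95 steps counted.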